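Question: how high is the barrier of the step `C/[C:1](=[CH:9]/[C:2](c1ccncc1)=[O:8])[O:7][SiH:4](C)C>>C[C:1](/[CH:9]=[C:2](/c1ccncc1)[O:8][SiH:4](C)C)=[O:7]`, and where does that step lead?

In the reactant, Si4 carries one hydrogen and two methyl groups and sits on O7. O7 stands on C1, which also bears a methyl group and is double-bonded to C9. C9 carries one hydrogen and joins C2, which bears the pyridine ring and the carbonyl oxygen O8. Comparing the two sides, O8-Si4 forms, O7-Si4 breaks, C1-O7 rises to a double bond, C2-C9 rises to a double bond, O8-C2 drops to a single bond and C9-C1 drops to a single bond.

The step drawn here, read from left to right, is a 1,5-shift of a silyl group between the two oxygens of a silyl enol ether of a 1,3-dicarbonyl compound.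

The forecaster pictured a cyclic transition state with silicon briefly bonded to both oxygens. It reasoned that silicon accepts such a hypervalent arrangement readily. The forecaster thought that the planar backbone would make this geometry easy to reach. It expected the new silicon-oxygen bond to compensate almost fully for the strong one being lost. It argued that a small and electrophilic silicon should ease that transition state slightly.

For the two ends, the forecaster reasoned that the enol double bond at C2 in the product would be conjugated with the pyridine ring. It judged that this extended conjugation should count for more than the ring's help to the neighbouring carbonyl in the reactant. It concluded that the product should be the favoured side.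

Now the height itself. Unless something else is named, an energy here is an electronic energy at ωB97M-V/def2-TZVP on geometries from B3LYP-D3(BJ)/def2-SVP in the gas phase, and a barrier is counted from the reactant at its lowest located minimum. The step has a barrier in electronic energy above the reactant at its lowest located minimum at ωB97M-V/def2-TZVP//B3LYP-D3(BJ)/def2-SVP in the gas phase that comes to 6.7 kcal/mol. The blind forecast of 22.0 kcal/mol for the barrier in electronic energy above the reactant at its lowest located minimum at ωB97M-V/def2-TZVP//B3LYP-D3(BJ)/def2-SVP in the gas phase lies 15.3 kcal/mol over the calculated value.

The same saddle point can be quoted at other levels. Side by side, the barrier in electronic energy above the reactant at its lowest located minimum in the gas phase, always with the saddle point and the minima on both sides as optimised at B3LYP-D3(BJ)/def2-SVP, comes to 6.5 kcal/mol at B3LYP-D3(BJ)/def2-SVP, 6.5 kcal/mol at B3LYP/6-31G(d), 8.8 kcal/mol at M06-2X/6-311+G(d,p), 5.1 kcal/mol at PBE0-D3(BJ)/def2-SVP and 6.7 kcal/mol at ωB97M-V/def2-TZVP. Each level can then be set beside the one that supplied the geometries. First, set against B3LYP-D3(BJ)/def2-SVP, B3LYP/6-31G(d)//B3LYP-D3(BJ)/def2-SVP moves the barrier, counted from the reactant at its lowest located minimum, by 0.0 kcal/mol, which counts as about the same, both in electronic energy in the gas phase. Next, set against B3LYP-D3(BJ)/def2-SVP, M06-2X/6-311+G(d,p)//B3LYP-D3(BJ)/def2-SVP raises the barrier, counted from the reactant at its lowest located minimum, by 2.3 kcal/mol, both in electronic energy in the gas phase. Finally, set against B3LYP-D3(BJ)/def2-SVP, PBE0-D3(BJ)/def2-SVP//B3LYP-D3(BJ)/def2-SVP lowers the barrier, counted from the reactant at its lowest located minimum, by 1.4 kcal/mol, both in electronic energy in the gas phase.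

There remains the place where the step leads. The path ends with a reaction energy in electronic energy between the minima at the two ends of the path at ωB97M-V/def2-TZVP//B3LYP-D3(BJ)/def2-SVP in the gas phase that comes to -0.3 kcal/mol. The same minima have a reaction energy in electronic energy between the minima at the two ends of the path at B3LYP-D3(BJ)/def2-SVP in the gas phase that comes to -0.3 kcal/mol. The two sides show a reaction energy in electronic energy between the separate, relaxed molecules of the two sides at ωB97M-V/def2-TZVP//B3LYP-D3(BJ)/def2-SVP in the gas phase that comes to -0.3 kcal/mol. The blind forecast of -1.5 kcal/mol for the reaction energy in electronic energy between the separate, relaxed molecules of the two sides at ωB97M-V/def2-TZVP//B3LYP-D3(BJ)/def2-SVP in the gas phase lies 1.2 kcal/mol under the calculated value and counts as a hit.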